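In `C[Si:6](C)(C)[O:9]/[CH:2]=[CH:3]\[C:5](CC#N)=[O:7]>>C[Si:6](C)(C)[O:7]/[C:5](CC#N)=[CH:3]\[CH:2]=[O:9]`, O7-Si6 has to form and O9-Si6 has to break. The step drawn here, read from left to right, is a 1,5-shift of a silyl group between the two oxygens of a silyl enol ether of a 1,3-dicarbonyl compound.

Start on the left. The open chain runs from the silyl oxygen O9 to C2, a carbon bearing one hydrogen, then across a double bond to C3, which also bears one hydrogen, and on to C5, the carbon of a ketone whose oxygen is O7. Three carbons, C2, C3 and C5, separate the two oxygens. As drawn, O9 and C5 stand on the same side of the double bond between C2 and C3. Si6 sits on O9 and carries three methyl groups, which stay on Si6 from left to right. Besides O7 and C3, C5 carries a methylene group that ends in a cyano group, and this arm is the same on both sides of the arrow. The molecule has no ring and no formal charge, and the product is an isomer of it.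

Four other bonds change their order along the chain. C5-C3 rises to a double bond and C2-O9 rises to a double bond, while O7-C5 drops to a single bond and C3-C2 drops to a single bond. New on the right is an aldehyde at C2, with O9 as its oxygen, and a silyl enol ether at C5, where O7 now bears Si6. As drawn, O7 and C2 stand on the same side of the new double bond between C5 and C3.

Geometries from B3LYP-D3(BJ)/def2-SVP; on them electronic energies in the gas phase, barriers from the reactant at its lowest located minimum. This step's barrier is 14.2 kcal/mol at B3LYP-D3(BJ)/def2-SVP and 17.0 kcal/mol at B3LYP-D3(BJ)/def2-TZVP: it moves by +2.8 kcal/mol. For that change the class's median is +0.7 kcal/mol over 96 steps computed alike; eight of ten lie between +0.2 kcal/mol and +1.4 kcal/mol; this step lies over the upper end of that span. For a next step of this class computed alike: add the class's median to the barrier at B3LYP-D3(BJ)/def2-SVP and allow for 0.7 kcal/mol: in eight of ten or more of these steps the sum lay that near the barrier at B3LYP-D3(BJ)/def2-TZVP. For this step the sum did not come within the allowance: 14.9 kcal/mol, 2.1 kcal/mol from its barrier at B3LYP-D3(BJ)/def2-TZVP; without the median added the miss is 2.8 kcal/mol; this step is itself among the 96 steps counted.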